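Student: When someone quotes the barrier of this step, which number do they mean?

Tutor: Two bonds have to be made and one broken in `C[C:7]#[CH:3].Fc1ccccc1[S:9][OH:6]>>C[C:7](=[CH2:3])[S@:9](c1ccccc1F)=[O:6]`: C3-H6 and C7-S9 form, and O6-H6 breaks. H6 moves from O6 onto the terminal carbon C3, while the sulfur S9 attaches to the inner carbon C7, which carries the methyl group. O6 stays on S9, with O6-S9 going from single to double, and C3-C7 is drawn triple on the left and double on the right. As drawn, from left to right, this step is a syn addition of a sulfenic acid to an alkyne over five centres, giving the vinyl sulfoxide. The path between the two ends runs over a saddle point. How high does that saddle point stand? And how does its height read once the kind of energy, the level of theory or the medium changes?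

Let us fix the convention: unless the sentence names something else, read every energy as electronic energy at ωB97M-V/def2-TZVP on geometries from B3LYP-D3(BJ)/def2-SVP in the gas phase and every barrier as measured from the separated molecules. On that convention the calculation finds a 13.1 kcal/mol barrier above the separated molecules, in electronic energy at ωB97M-V/def2-TZVP//B3LYP-D3(BJ)/def2-SVP in the gas phase.

Now take the kinds of energy one at a time, beginning from that bare electronic energy. With the zero-point term in place, the step has an 11.4 kcal/mol barrier above the separated molecules, in electronic energy with zero-point energy at ωB97M-V/def2-TZVP//B3LYP-D3(BJ)/def2-SVP in the gas phase. Enthalpy comes next, with a 10.7 kcal/mol barrier above the separated molecules, in enthalpy at ωB97M-V/def2-TZVP//B3LYP-D3(BJ)/def2-SVP in the gas phase. The next kind is the quantity that transition-state theory places in the exponent of the rate constant, taken for the saddle point against the starting molecules at a chosen temperature and standard state. The plain harmonic treatment gives a 22.8 kcal/mol barrier above the separated molecules, in free energy (harmonic, 1 atm) at ωB97M-V/def2-TZVP//B3LYP-D3(BJ)/def2-SVP in the gas phase. The treatment of the low modes brings a 23.3 kcal/mol barrier above the separated molecules, in free energy (low modes after Grimme, 1 atm) at ωB97M-V/def2-TZVP//B3LYP-D3(BJ)/def2-SVP in the gas phase. The standard state comes last, and it gives a 20.9 kcal/mol barrier above the separated molecules, in free energy (harmonic, 1 M) at ωB97M-V/def2-TZVP//B3LYP-D3(BJ)/def2-SVP in the gas phase. With the low modes treated as well, the figure is a 21.5 kcal/mol barrier above the separated molecules, in free energy (low modes after Grimme, 1 M) at ωB97M-V/def2-TZVP//B3LYP-D3(BJ)/def2-SVP in the gas phase.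

Now hold the geometries fixed and change only the method behind the energy. On the geometries optimised at B3LYP-D3(BJ)/def2-SVP, the saddle point's and those of the minima on both sides, the barrier in electronic energy above the separated molecules in the gas phase comes to 6.6 kcal/mol at B3LYP-D3(BJ)/def2-SVP, 12.5 kcal/mol at B3LYP/6-31G(d), 14.2 kcal/mol at M06-2X/def2-TZVP, 13.0 kcal/mol at ωB97X-D/def2-TZVP and 13.1 kcal/mol at ωB97M-V/def2-TZVP. Each of the other levels also has its own shift. Taken one at a time, going from B3LYP-D3(BJ)/def2-SVP to B3LYP/6-31G(d)//B3LYP-D3(BJ)/def2-SVP, in electronic energy in the gas phase, raises the barrier, counted from the separated molecules, by 5.9 kcal/mol. Next, going from B3LYP-D3(BJ)/def2-SVP to M06-2X/def2-TZVP//B3LYP-D3(BJ)/def2-SVP, in electronic energy in the gas phase, raises the barrier, counted from the separated molecules, by 7.6 kcal/mol. Then, going from B3LYP-D3(BJ)/def2-SVP to ωB97X-D/def2-TZVP//B3LYP-D3(BJ)/def2-SVP, in electronic energy in the gas phase, raises the barrier, counted from the separated molecules, by 6.4 kcal/mol.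

What happens with a continuum around the molecules? The calculation treats two solvents, each with two models. Take the first solvent: at B3LYP-D3(BJ)/def2-SVP, in electronic energy, a conductor-like polarizable continuum model of acetonitrile in place of the gas phase raises the barrier, counted from the separated molecules, by 3.5 kcal/mol. With its second model, at B3LYP-D3(BJ)/def2-SVP, in electronic energy, the SMD (solvation model based on density) continuum model of acetonitrile in place of the gas phase raises the barrier, counted from the separated molecules, by 3.4 kcal/mol. Then, for the second solvent, at B3LYP-D3(BJ)/def2-SVP, in electronic energy, a conductor-like polarizable continuum model of toluene in place of the gas phase raises the barrier, counted from the separated molecules, by 2.0 kcal/mol. With its second model, at B3LYP-D3(BJ)/def2-SVP, in electronic energy, the SMD (solvation model based on density) continuum model of toluene in place of the gas phase raises the barrier, counted from the separated molecules, by 1.8 kcal/mol.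

Where does the step lead? The step has a -15.0 kcal/mol reaction energy between the minima at the two ends of the path, in electronic energy at B3LYP-D3(BJ)/def2-SVP in the gas phase. It also shows a -21.6 kcal/mol reaction energy between the minima at the two ends of the path, in electronic energy at ωB97M-V/def2-TZVP//B3LYP-D3(BJ)/def2-SVP in the gas phase.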